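Let us put the two partners on the board, labels and all: `CC/[CH:9]=[N+:6](\C)[CH2-:5]` and `CS[C:8]#[C:2]C`. We start with the three-atom unit of the first partner. C5 is a bare methylene end and carries the formal negative charge. It is joined to N6, which carries the formal positive charge and a methyl group. N6 is double-bonded to C9, and C9 holds one hydrogen and an ethyl group. The two ends of this unit are plainly not alike: C5 has only its hydrogens, and C9 has the ethyl group.

Now the second partner. C8 and C2 share a triple bond. C8 carries a methylthio group through its sulfur, and C2 carries a methyl group. Neither end of the triple bond has a hydrogen.

Each end of the first partner can meet either end of the triple bond, and that gives us a fork. On one branch we draw `CC/[CH:9]=[N+:6](\C)[CH2-:5].CS[C:8]#[C:2]C>>CC[C@@H:9]1[N:6](C)[CH2:5][C:8](SC)=[C:2]1C`. Here C9-C2 forms and C5-C8 forms, with the methylthio-bearing C8 meeting the unsubstituted C5: this is the methylthio-bearing carbon at unsubstituted carbon path. On the other branch we draw `CC/[CH:9]=[N+:6](\C)[CH2-:5].CS[C:8]#[C:2]C>>CC[C@@H:9]1[N:6](C)[CH2:5][C:2](C)=[C:8]1SC`. Here C9-C8 forms and C5-C2 forms, with C8 meeting the substituted C9: this is the methylthio-bearing carbon at substituted carbon path. Each drawn product, `CC[C@H:9]1[C:2](C)=[C:8](SC)[CH2:5][N:6]1C` or `CC[C@H:9]1[C:8](SC)=[C:2](C)[CH2:5][N:6]1C`, holds a ring of five atoms with N6 in it. On both branches C9-N6 drops to a single bond, and the triple bond between C2 and C8 becomes the double bond of the ring.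

What might one expect from the structures alone? The forecaster reasoned that the ethyl group on C9 would push the largest filled-orbital coefficient toward C5. The forecaster thought that C5 would then be the more nucleophilic terminus. The forecaster reasoned that sulfur would polarize the triple bond and that C8 would best accept developing negative charge. The forecaster judged that C5 with C8 would be the natural electronic match. The forecaster argued that the other pairing would bring the ethyl group and the methylthio group together at one forming bond. The forecaster expected that the methylthio-bearing carbon at unsubstituted carbon path would have the lower barrier.

Here the level is ωB97M-V/def2-TZVP//B3LYP-D3(BJ)/def2-SVP in the gas phase, energies are told in electronic energy and a barrier is measured from the separated molecules, save where something else is named. The blind forecast that the methylthio-bearing carbon at unsubstituted carbon path would have the lower barrier does not hold: the barrier in electronic energy above the separated molecules at ωB97M-V/def2-TZVP//B3LYP-D3(BJ)/def2-SVP in the gas phase on the methylthio-bearing carbon at substituted carbon path, -3.8 kcal/mol, and that on the methylthio-bearing carbon at unsubstituted carbon path, -3.6 kcal/mol, are about the same.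

With that on the board, we walk each path to its saddle point. The bond orders are of Wiberg's kind, in the IAO basis and the charges are IAO charges, at B3LYP-D3(BJ)/def2-SVP. Take the branch where C8 meets C5. The optimised structure has lengths of 2.59 Å for C9-C2 and 2.60 Å for C5-C8 at the transition state of the methylthio-bearing carbon at unsubstituted carbon path. Now the other branch, where C8 meets C9. Here C5-C2 at the transition state of the methylthio-bearing carbon at substituted carbon path, 2.54 Å, is shorter than C9-C8, 2.71 Å.

Where do the two saddle points stand against each other in energy? The barrier in electronic energy above the separated molecules at ωB97M-V/def2-TZVP//B3LYP-D3(BJ)/def2-SVP in the gas phase of the methylthio-bearing carbon at unsubstituted carbon path and that of the methylthio-bearing carbon at substituted carbon path lie 0.2 kcal/mol apart, which counts as about the same. The methylthio-bearing carbon at substituted carbon path and the methylthio-bearing carbon at unsubstituted carbon path lie too close to name a winner.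

How far has each pair of new bonds come? C9-C2 and C5-C8 are about equally far along at the transition state of the methylthio-bearing carbon at unsubstituted carbon path. In the calculation, C5-C2 and C9-C8 are about equally far along at the transition state of the methylthio-bearing carbon at substituted carbon path. And where do the saddle points sit along the whole path? The transition state is early in both paths.

Next we look at the two carbons of the former triple bond. The structure on the branch where C8 meets C5 carries -0.26 e on C8 at the transition state of the methylthio-bearing carbon at unsubstituted carbon path and -0.10 e on C2. The structure on the other branch carries -0.28 e on C8 at the transition state of the methylthio-bearing carbon at substituted carbon path and -0.08 e on C2. At the two ends of the nitrogen unit, the two paths are about the same in the charge on C9 and the charge on C5, all at the transition state.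

And the two ring products? The reaction energy in electronic energy between the separate, relaxed molecules of the two sides at ωB97M-V/def2-TZVP//B3LYP-D3(BJ)/def2-SVP in the gas phase on the methylthio-bearing carbon at substituted carbon path, -93.3 kcal/mol, and that on the methylthio-bearing carbon at unsubstituted carbon path, -93.0 kcal/mol, are about the same. Last on the board comes the geometry level, where the barrier in electronic energy above the separated molecules at B3LYP-D3(BJ)/def2-SVP in the gas phase on the methylthio-bearing carbon at substituted carbon path, -6.2 kcal/mol, and that on the methylthio-bearing carbon at unsubstituted carbon path, -6.0 kcal/mol, are about the same.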